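The bonds to break in `COB(OC)[C@H:9]1[O:2][O:6][O:4][CH2:5]1>>[O:4]=[CH2:5].COB(OC)/[CH:9]=[O+:2]\[O-:6]` are C9-C5 and O6-O4.

As drawn, from left to right, this step is a cycloreversion of a primary ozonide to a carbonyl oxide and a carbonyl compound.

What does the reactant hold? It is a saturated ring of five atoms: C9, O2, O6, O4 and C5. Its three oxygens form an unbroken chain between the two carbons, with O6 in the middle, and C9 and C5 are bonded directly to each other.

What sits on the two carbons? C5 is a methylene end with two hydrogens. C9 carries one hydrogen and a boron atom, and that boron bears two methoxy groups.

Where do the ring atoms end up? The two broken bonds divide the ring into two fragments. The fragment with C5 and O4 is formaldehyde, and O4-C5 rises to a double bond. The fragment with C9, O2 and O6 is the carbonyl oxide, and C9-O2 rises to a double bond. In this product, O2 has a formal positive charge and O6 a formal negative charge.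

One level serves throughout, B3LYP-D3(BJ)/def2-SVP, and the energies are electronic; each barrier stands above the reactant at its lowest located minimum; nothing was optimised in a solvent model: the gas-phase geometries are kept, and the energy in such a model is computed on them as they are.

This step's barrier stands at 16.0 kcal/mol in the gas phase and at 15.2 kcal/mol in a conductor-like polarizable continuum model of acetonitrile, a shift of -0.8 kcal/mol with the change of medium.

Across the 32 steps counted in this class, a median shift of -3.1 kcal/mol is found, and a span of -3.6 kcal/mol to -2.4 kcal/mol for eight of ten; this step is one of the counted; it lies above that span.

For a further step that belongs to this class, to get the barrier in the conductor-like model of acetonitrile, take 3.1 kcal/mol off the one in the gas phase, the margin being 0.7 kcal/mol, the span's greatest distance from the median; the margin is on the shift alone, not on how true the continuum model is.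

On the present step 16.0 kcal/mol less 3.1 kcal/mol comes out at 12.9 kcal/mol; computed in the conductor-like model of acetonitrile, the barrier is 15.2 kcal/mol; the gap, 2.3 kcal/mol, lies outside the margin; the barrier in the gas phase, left as it is, lies 0.8 kcal/mol from the value computed in the conductor-like model of acetonitrile: nearer than the rule's estimate.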